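`C[C:2]#[N+:6][O-:8].CO[C@@H](C)[CH:9]=[O:1]`

A methyl group sits on C2 of the nitrile oxide `C[C:2]#[N+:6][O-:8]`, at one end of the chain C2, N6, O8. N6 carries the formal positive charge and bears no group beyond its two chain neighbours, while O8 carries the formal negative charge and is bonded to N6 alone. In the aldehyde `CO[C@@H](C)[CH:9]=[O:1]`, C9 bears a hydrogen and is doubly bonded to O1, which is bonded to C9 alone. The carbon next to C9 is a stereocentre that carries a methoxy group, a methyl group and a hydrogen. The whole step, with its reacting atoms labelled, is `C[C:2]#[N+:6][O-:8].CO[C@@H](C)[CH:9]=[O:1]>>CO[C@@H](C)[C@@H:9]1[O:8][N:6]=[C:2](C)[O:1]1`. The step drawn here, read from left to right, is a 1,3-dipolar cycloaddition of a nitrile oxide to a carbonyl group.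

The two ends of the chain meet the two atoms of the carbonyl group: C2 pairs with O1, and O8 pairs with C9. Two bonds form, C2-O1 and O8-C9. The C2-N6 bond, triple as drawn in the nitrile oxide, is double as drawn in the product, and O1-C9 drops to a single bond. The oxygen of the methoxy group carries no label, and none of its bonds changes; the stereocentre next to C9 is drawn with the same arrangement on both sides of the arrow. The product holds a new five-membered ring of C9, O8, N6, C2 and O1, and it carries no formal charges. In this ring C2 bears its methyl group, O1 and a double bond to N6. C9 bears its hydrogen, the side chain and two ring oxygens, and it is a new stereocentre, drawn in one configuration.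

Gas phase, electronic energies, barriers from the separated molecules; the geometries come from B3LYP-D3(BJ)/def2-SVP. Between B3LYP-D3(BJ)/def2-SVP and ωB97M-V/def2-TZVP this step's barrier moves by +1.6 kcal/mol: from 7.8 kcal/mol to 9.4 kcal/mol. That move has a median of +2.0 kcal/mol in its class (42 steps computed alike) and runs from +1.5 kcal/mol to +2.7 kcal/mol in eight of ten: this step lies inside that span. The barrier at B3LYP-D3(BJ)/def2-SVP with the class's median added came within 0.7 kcal/mol of the barrier at ωB97M-V/def2-TZVP in eight of ten or more of these steps: allow for as much on a next step of the class. For this step too the sum came within the allowance: 9.8 kcal/mol, 0.4 kcal/mol from its barrier at ωB97M-V/def2-TZVP; with nothing added the two barriers lie 1.6 kcal/mol apart; this step is itself among the 42 steps counted.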